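Which bonds have to be made and broken in `C[SiH:4](C)[O:6]/[CH:7]=[CH:8]\[CH:2]=[N:1]\c1ccc(Br)cc1>>C[SiH:4](C)[N:1](c1ccc(Br)cc1)/[CH:2]=[CH:8]\[CH:7]=[O:6]`? N1-Si4 forms and O6-Si4 breaks. The step drawn here, read from left to right, is a 1,5-shift of a silyl group from oxygen to nitrogen.

What does the reactant look like? Follow the chain from oxygen to nitrogen: O6 is bonded to Si4 and C7, a double bond joins C7 and C8, a single bond joins C8 and C2, and a double bond joins C2 and N1. You are looking at a silyl enol ether and an imine joined in one conjugated chain. Across the C7-C8 double bond, O6 and C2 stand cis; across the C2-N1 double bond, the aryl group stands trans to C8.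

What else sits at the reacting atoms? Si4 carries two methyl groups and one hydrogen, and all three stay on it. N1 carries the aryl group, a phenyl ring with bromine para to N1. C7, C8 and C2 each carry one hydrogen.

And the chain between O6 and N1, what happens to it? C7-O6 rises to a double bond, C8-C7 drops to a single bond, C2-C8 rises to a double bond, and N1-C2 drops to a single bond.

What is new in the product, `C[SiH:4](C)[N:1](/[CH:2]=[CH:8]\[CH:7]=[O:6])c1ccc(Br)cc1`? You now have an aldehyde at C7, with O6 bonded to C7 alone, and a silyl enamine nitrogen: N1 bears Si4, the aryl group and C2, with N1 and C7 cis across the C2-C8 double bond.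

Both barriers are electronic energies in the gas phase, counted from the reactant at its lowest located minimum, on geometries from B3LYP-D3(BJ)/def2-SVP. The barrier of this step: 8.7 kcal/mol at M06-2X/def2-TZVP; 6.8 kcal/mol at ωB97M-V/def2-TZVP; the move, -1.9 kcal/mol. The 49 steps of its class computed alike show -1.2 kcal/mol in the median for that change, eight of ten between -1.9 kcal/mol and -0.6 kcal/mol: this step lies at the lower edge of that span. In eight of ten or more of these steps the class's median, added to the barrier at M06-2X/def2-TZVP, gave the barrier at ωB97M-V/def2-TZVP to within 0.7 kcal/mol: on a next step of the class computed alike allow for that much. For this step too the sum came within the allowance: 7.5 kcal/mol, 0.7 kcal/mol from its barrier at ωB97M-V/def2-TZVP; with nothing added the two barriers lie 1.9 kcal/mol apart; this step is itself among the 49 steps counted.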